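`Cc1ccc([C@@H:5]([CH2:3][SiH2:6]C)[F:7])cc1`

A: C5 carries F7 and a ring with a para methyl group, and C3 next to it carries Si6, which holds a methyl group of its own. The step as drawn is `Cc1ccc([C@@H:5]([CH2:3][SiH2:6]C)[F:7])cc1>>C[SiH2:6][F:7].Cc1ccc([CH:5]=[CH2:3])cc1`.

B: Which bonds change?

A: Si6-F7 forms, Si6-C3 breaks and C5-F7 breaks, while C3-C5 rises to a double bond. Si6 leaves with F7 as a separate molecule, and C3 and C5 stay on the ring as its vinyl group. The step drawn here, read from left to right, is a four-centre beta-elimination of a 2-substituted ethylsilane.

B: What would one look for in those structures, with no energies at hand?

A: The forecaster reasoned that positive charge on C5 would spread into the ring as fluorine departed. The para methyl group should help further. It expected the carbon-silicon bond next door to feed electron density into the emptying orbital on C5 as well. The forecaster thought silicon would take up the departing fluoride while still bonded to C3. The forecaster concluded that C5-F7 would loosen first and that silicon would be drawn to F7 only then.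

B: And the shape of the path?

A: The forecaster pictured two phases, an ionization-like loosening of C5-F7 and then silicon migration with cleavage of Si6-C3. The transition state should sit near the middle.

B: And its height?

A: The forecaster expected a strong carbon-fluorine bond to be costly to stretch, and it reasoned that the cyclic arrangement of the reacting atoms would add to that cost.

B: Then to the calculation. On what terms do we read it?

A: Energies are given in electronic energy at B3LYP-D3(BJ)/def2-SVP in the gas phase and a barrier is counted from the minimum at the reactant end of the path, unless something else is named. Charges are IAO charges and bond orders are Wiberg bond orders in the IAO basis.

B: Which atoms do we watch?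

A: Si6 and F7 are the pair to watch, with C3 and C5 beside them. 1% into the stretch of the path in which the bonds change, the electronic energy at B3LYP-D3(BJ)/def2-SVP in the gas phase stands at 5.8 kcal/mol above the minimum at the reactant end of the path; Si6-F7 is 2.57 Å long (bond order 0.04), Si6-C3 is 1.91 Å long (0.88), C5-F7 is 1.43 Å long (0.81).

B: Where does the transition state lie?

A: 53% of the stretch of the path in which the bonds change lies before the transition state. On its position, the blind forecast that the transition state would be central holds: judged by how far the bond changes have come at the transition state, 50% on average (under 40% early, over 60% late), the transition state is central; the per cent of the stretch says where it lies on the way, which is another measure.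

B: How high is the barrier there?

A: The calculation gives a 29.5 kcal/mol barrier at ωB97M-V/def2-TZVP//B3LYP-D3(BJ)/def2-SVP in the gas phase, in electronic energy, above the minimum at the reactant end of the path. Next to it stands a 31.1 kcal/mol barrier at B3LYP-D3(BJ)/def2-SVP in the gas phase, in electronic energy, above the minimum at the reactant end of the path. The blind forecast of 33.0 kcal/mol for the barrier in electronic energy above the minimum at the reactant end of the path at B3LYP-D3(BJ)/def2-SVP in the gas phase turned out 1.9 kcal/mol too high, which counts as a hit.

B: Do the bonds change together or one after the other?

A: Along the path Si6-C3 lags behind C5-F7. For C5-F7 and Si6-F7, the blind forecast that C5-F7 would change before Si6-F7 along the path stays open: the calculation does not settle it. The forecast that the path would run in two stages does not hold: along the path the bonds change in one stage.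

B: Where is Si6 by the far side of the saddle point, between F7 and C3?

A: 99% into the stretch of the path in which the bonds change, the electronic energy at B3LYP-D3(BJ)/def2-SVP in the gas phase stands at 6.4 kcal/mol above the minimum at the reactant end of the path; Si6-F7 is 1.66 Å long (bond order 0.66), Si6-C3 is 2.70 Å long (0.09), C5-F7 is 2.40 Å long (0.02). From the point at 99% of that stretch the energy has 25.8 kcal/mol yet to fall to the minimum at the product end of the path. The step has a -19.4 kcal/mol reaction energy at B3LYP-D3(BJ)/def2-SVP in the gas phase, in electronic energy, between the minima at the two ends of the path.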